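How high is the barrier of this step, and what does that number mean?

On the left of `C[C:9](C)(/[CH:8]=[CH:4]/c1ccccc1)[O:5][C:2]#[N:1]>>C[C:9](C)=[CH:8][C@@H:4](c1ccccc1)[N:1]=[C:2]=[O:5]`, C9 carries two methyl groups and O5, and O5 carries the cyano group, with C2 triple-bonded to N1. C9 is joined to C8, C8 is double-bonded to C4, and C4 bears the phenyl ring. Reading across to the right, the new bond N1-C4 forms and O5-C9 breaks. C8-C4 drops to a single bond and N1-C2 drops to a double bond, while C9-C8 and C2-O5 each rise to a double bond. The reacting atoms form a ring of six atoms at the transition state.

The step drawn here, read from left to right, is a [3,3]-sigmatropic rearrangement of an allylic cyanate or thiocyanate to an isocyanate or isothiocyanate.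

From the structures one would expect these six atoms to shift in one concerted move with no charge separation. The forecaster reasoned that the tertiary bond at C9 was weak. The phenyl ring on C4 should stabilize the partial charge or radical character developing there. The forecaster argued that turning the cyanate into the isocyanate would bring a large gain. A trisubstituted alkene at C9-C8 should add to that gain, while the lost conjugation of the alkene with the phenyl ring should take part of it back.

A number needs a convention. The setting, unless another is named: electronic energy, ωB97M-V/def2-TZVP//B3LYP-D3(BJ)/def2-SVP, the gas phase, with a barrier measured from the reactant at its lowest located minimum. For this saddle point the calculation finds a 14.9 kcal/mol barrier in electronic energy above the reactant at its lowest located minimum at ωB97M-V/def2-TZVP//B3LYP-D3(BJ)/def2-SVP in the gas phase. The blind forecast of 20.0 kcal/mol for the barrier in electronic energy above the reactant at its lowest located minimum at ωB97M-V/def2-TZVP//B3LYP-D3(BJ)/def2-SVP in the gas phase was 5.1 kcal/mol too high.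

Now the starting point of the count. The step starts from a single molecule. Its other starting point is the minimum at the reactant end of the path, and counting from that minimum yields a 14.9 kcal/mol barrier in electronic energy above the minimum at the reactant end of the path at ωB97M-V/def2-TZVP//B3LYP-D3(BJ)/def2-SVP in the gas phase.

The level of theory is the next thing to vary. Level after level on the same structures (the saddle point and the minima on both sides, from B3LYP-D3(BJ)/def2-SVP), the barrier in electronic energy above the reactant at its lowest located minimum in the gas phase reads 8.9 kcal/mol at B3LYP-D3(BJ)/def2-SVP, 16.8 kcal/mol at M06-2X/6-311+G(d,p), 12.6 kcal/mol at PBE0-D3(BJ)/def2-SVP, 16.2 kcal/mol at ωB97X-D/def2-SVP and 14.9 kcal/mol at ωB97M-V/def2-TZVP. The shifts against the level of the geometries go one by one. Set against B3LYP-D3(BJ)/def2-SVP, M06-2X/6-311+G(d,p)//B3LYP-D3(BJ)/def2-SVP raises the barrier, counted from the reactant at its lowest located minimum, by 7.9 kcal/mol; both barriers are in electronic energy in the gas phase. Next, set against B3LYP-D3(BJ)/def2-SVP, PBE0-D3(BJ)/def2-SVP//B3LYP-D3(BJ)/def2-SVP raises the barrier, counted from the reactant at its lowest located minimum, by 3.7 kcal/mol; both barriers are in electronic energy in the gas phase. Then, set against B3LYP-D3(BJ)/def2-SVP, ωB97X-D/def2-SVP//B3LYP-D3(BJ)/def2-SVP raises the barrier, counted from the reactant at its lowest located minimum, by 7.3 kcal/mol; both barriers are in electronic energy in the gas phase.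

The medium comes last. The barrier, counted from the reactant at its lowest located minimum, falls by 3.0 kcal/mol on the way from the gas phase into a conductor-like polarizable continuum model of acetonitrile, at B3LYP-D3(BJ)/def2-SVP, in electronic energy. Also, the barrier, counted from the reactant at its lowest located minimum, falls by 3.3 kcal/mol on the way from the gas phase into the SMD (solvation model based on density) continuum model of acetonitrile, at B3LYP-D3(BJ)/def2-SVP, in electronic energy. For the second solvent, the barrier, counted from the reactant at its lowest located minimum, falls by 1.5 kcal/mol on the way from the gas phase into a conductor-like polarizable continuum model of toluene, at B3LYP-D3(BJ)/def2-SVP, in electronic energy. With its other model, the barrier, counted from the reactant at its lowest located minimum, falls by 1.5 kcal/mol on the way from the gas phase into the SMD (solvation model based on density) continuum model of toluene, at B3LYP-D3(BJ)/def2-SVP, in electronic energy.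

Where does the step lead? The path has a -20.4 kcal/mol reaction energy in electronic energy between the minima at the two ends of the path at ωB97M-V/def2-TZVP//B3LYP-D3(BJ)/def2-SVP in the gas phase. The step has a -20.5 kcal/mol reaction energy in electronic energy between the reactant and the product, each at its lowest located minimum at ωB97M-V/def2-TZVP//B3LYP-D3(BJ)/def2-SVP in the gas phase. The calculation also gives a -24.1 kcal/mol reaction energy in electronic energy between the minima at the two ends of the path at B3LYP-D3(BJ)/def2-SVP in the gas phase. The blind forecast of -22.0 kcal/mol for the reaction energy in electronic energy between the reactant and the product, each at its lowest located minimum at ωB97M-V/def2-TZVP//B3LYP-D3(BJ)/def2-SVP in the gas phase was 1.5 kcal/mol too low, which counts as a hit.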